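In `COc1ccccc1[C@@H:3]([O:9][CH:7]=[CH2:8])[C:1]#[C:6]C>>COc1ccccc1[CH:3]=[C:1]=[C:6](C)[CH2:8][CH:7]=[O:9]`, C3 carries a hydrogen, a benzene ring with a methoxy group in the ortho position, the oxygen O9 and the alkyne carbon C1. C1 is triple-bonded to C6, and C6 bears a methyl group. O9 links C3 to the vinyl carbon C7, and C7 is double-bonded to the terminal methylene carbon C8. As drawn, C8-C6 forms and O9-C3 breaks. On the right-hand side, C7-O9 rises to a double bond in an aldehyde, C8-C7 drops to a single bond, C1-C6 drops to a double bond and C3-C1 rises to a double bond, so that C3, C1 and C6 make up an allene. The atoms C3, C1, C6, C8, C7 and O9 form a ring of six atoms in the transition state.

The step drawn here, read from left to right, is a propargyl Claisen-type [3,3]-sigmatropic rearrangement to an allene. In the computed transition state, the group on the carbon losing its bond to oxygen is pseudo-axial: seen along the breaking bond, it lies nearer than that carbon's hydrogen to the carbon beyond the oxygen; the pseudo-equatorial arrangement was not computed, so this barrier is that of the pseudo-axial arrangement alone and is not shown to be the reaction's lowest.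

From these structures the forecaster reasoned that the ring on C3 would stabilise developing positive or radical character as the carbon-oxygen bond stretched. It expected O9-C3 to break ahead of the formation of C8-C6. The forecaster thought that C8-C6 would lag, since a terminal vinyl carbon would have to add to an internal alkyne carbon bearing a methyl group. It expected a single stage through one transition state, with no intermediate. The forecaster judged that the transition state should sit roughly midway between reactant and product, since the step should be strongly downhill yet should demand a large reorganisation of bonds. The forecaster expected the aryl ring and the conjugation in the allene to trim the barrier, and it thought that bending the alkyne would add some back.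

Now the path, taken from the reactant end. The level is B3LYP-D3(BJ)/def2-SVP in the gas phase and the energies are given in electronic energy, unless something else is named; a barrier is counted from the minimum at the reactant end of the path. The bond orders are of Wiberg's kind, in the IAO basis. The two bonds to watch are C8-C6 and O9-C3. 3% into the stretch of the path in which the bonds change, the electronic energy at B3LYP-D3(BJ)/def2-SVP in the gas phase stands at 12.0 kcal/mol above the minimum at the reactant end of the path; C8-C6 is 2.78 Å long (bond order 0.03), O9-C3 is 1.52 Å long (0.82).

Where does the transition state lie? The transition state lies at 38% of the stretch of the path in which the bonds change. The climb to this saddle point comes out as a barrier of 30.0 kcal/mol in electronic energy above the minimum at the reactant end of the path at ωB97M-V/def2-TZVP//B3LYP-D3(BJ)/def2-SVP in the gas phase. The path's own profile gives a barrier of 22.2 kcal/mol in electronic energy above the minimum at the reactant end of the path at B3LYP-D3(BJ)/def2-SVP in the gas phase. The blind forecast of 28.0 kcal/mol for the barrier in electronic energy above the minimum at the reactant end of the path at B3LYP-D3(BJ)/def2-SVP in the gas phase came out 5.8 kcal/mol too high.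

How far have the bonds come there? The blind forecast that the transition state would be central holds: judged by how far the bond changes have come at the transition state, 40% on average (under 40% early, over 60% late), the transition state is central; the per cent of the stretch says where it lies on the way, which is another measure.

Do O9-C3 and C8-C6 change together or one after the other? The blind forecast that O9-C3 would change before C8-C6 along the path holds: along the path C8-C6 lags behind O9-C3. O9-C3 reaches half of its change at 32% of the stretch of the path in which the bonds change, and C8-C6 reaches half of its change at 61% of that stretch. The blind forecast that the path would run in one stage holds: along the path the bonds change in one stage.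

Beyond the transition state the atoms to look at are again C8, C6, O9 and C3. 74% into the stretch of the path in which the bonds change, the electronic energy at B3LYP-D3(BJ)/def2-SVP in the gas phase stands at 8.7 kcal/mol above the minimum at the reactant end of the path; C8-C6 is 1.97 Å long (bond order 0.67), O9-C3 is 2.28 Å long (0.09). The point at 74% of that stretch is not the path's end: its energy stands 33.9 kcal/mol above the minimum at the product end of the path. The step has a reaction energy of -25.2 kcal/mol in electronic energy between the minima at the two ends of the path at B3LYP-D3(BJ)/def2-SVP in the gas phase.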